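The question is how high the barrier of the step `CC(=O)[C:2]#[N+:5][S-:4].C[C:9](C)=[CH:7]CC#N>>CC(=O)[C:2]1=[N:5][S:4][C:9](C)(C)[C@H:7]1CC#N` stands and what its transition state looks like.

The forecaster reasoned that the acetyl group should make C2 electron-poor. It expected C7 to be the nucleophilic end of the alkene, and it expected the contact between these two carbons to be well formed at the transition state. It argued that the sulfur end should lag and that S4-C9 should stay long at that point. The forecaster assumed that forming two sigma bonds at the expense of pi bonds should release a great deal of energy. Such a strongly exothermic step should reach its transition state early, with bond orders still modest. The forecaster reasoned that the barrier should be that of an activated dipole meeting an electron-rich alkene, and it expected the entropic cost of tightening the prereactive complex to form part of that figure.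

The step drawn here, read from left to right, is a 1,3-dipolar cycloaddition of a nitrile sulfide to an alkene. Partner A is `CC(=O)[C:2]#[N+:5][S-:4]`, which bears C2, S4 and N5, and partner B is `C[C:9](C)=[CH:7]CC#N`, which bears C7 and C9.

The drawing can be read atom by atom. C2 carries the acetyl group and is triple-bonded to N5, which carries the positive formal charge, and S4 on the far side of N5 carries the negative one. C9 carries two methyl groups and is double-bonded to C7, and C7 carries the cyanomethyl group. C2 meets C7 and S4 meets C9, so a ring closes. Two bonds form, C2-C7 and S4-C9. C2-N5 is drawn triple on the left and double on the right, and C7-C9 is drawn double on the left and single on the right. The product is a five-membered ring bearing the acetyl group, two methyl groups and the cyanomethyl group.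

What kind of path connects the two sides? The path runs in one stage, and its saddle point has a single imaginary frequency of 310i cm-1.

Now the geometry. For the carbon end, the calculation has C2-C7 at 1.52 Å at the product end of the path and C2-C7 at 2.19 Å at the transition state. The forecast of 2.20 Å for C2-C7 came out 0.01 Å too long, which counts as a hit. On the sulfur side, the optimised structure holds S4-C9 at 1.89 Å at the product end of the path and S4-C9 at 3.00 Å at the transition state. The forecast of 2.65 Å for S4-C9 came out 0.35 Å too short. The motion across the saddle point adds a further measure: of the stretching of the two forming bonds in the imaginary mode, C2-C7 makes up 76%.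

How far have the bonds come? For this question, charges are IAO charges and bond orders are Wiberg bond orders in the IAO basis, at B3LYP-D3(BJ)/def2-SVP. The forming bonds stand at C2-C7 with a bond order of 0.28 at the transition state and S4-C9 with a bond order of 0.18. The multiple bonds of the two partners show C2-N5 with a bond order of 2.10 and C7-C9 with a bond order of 1.60. C2-C7 stands at 29% of its change in bond order, and S4-C9 stands at 19% of its change in bond order. The two forming bonds have made 24% of their change in bond order on average. As for the place of the saddle point on the path, the blind forecast that the transition state would be early holds: the transition state is early. The sulfur atom shows -0.04 e on S4 at the reactant end of the path and 0.03 e on S4 at the transition state.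

The energies remain, and what follows is free energy (harmonic, 1 M) at B3LYP-D3(BJ)/def2-TZVP on geometries from B3LYP-D3(BJ)/def2-SVP in the gas phase wherever nothing else is named, with each barrier counted from the complex of the two partners. The frontier orbitals of partner A are the HOMO of partner A at -6.5 eV at B3LYP-D3(BJ)/def2-SVP and the LUMO of partner A at -2.7 eV at B3LYP-D3(BJ)/def2-SVP. Those of partner B are the HOMO of partner B at -7.1 eV at B3LYP-D3(BJ)/def2-SVP and the LUMO of partner B at -0.1 eV at B3LYP-D3(BJ)/def2-SVP. Pairing them across the two partners, the gap from the HOMO of partner A to the LUMO of partner B at B3LYP-D3(BJ)/def2-SVP, 6.4 eV, is larger than the gap from the HOMO of partner B to the LUMO of partner A at B3LYP-D3(BJ)/def2-SVP, 4.4 eV.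

Reshaping the partners has its price, and the electronic distortion energy of partner B at B3LYP-D3(BJ)/def2-SVP in the gas phase, 6.5 kcal/mol, is smaller than that of partner A, 13.5 kcal/mol. Next comes an electronic interaction energy of -20.5 kcal/mol between the two distorted partners at the transition state at B3LYP-D3(BJ)/def2-SVP in the gas phase.

For the step as a whole, the balance is a -28.2 kcal/mol reaction energy in free energy (harmonic, 1 M) between the minima at the two ends of the path at B3LYP-D3(BJ)/def2-TZVP//B3LYP-D3(BJ)/def2-SVP in the gas phase.

The height of the climb is the final item, and here the calculation gives a barrier of 15.4 kcal/mol in free energy (harmonic, 1 M) above the complex of the two partners at B3LYP-D3(BJ)/def2-TZVP//B3LYP-D3(BJ)/def2-SVP in the gas phase. The blind forecast of 19.0 kcal/mol for the barrier in free energy (harmonic, 1 M) above the complex of the two partners at B3LYP-D3(BJ)/def2-TZVP//B3LYP-D3(BJ)/def2-SVP in the gas phase came out 3.6 kcal/mol too high. For steps of this kind the more reliable ωB97M-V/def2-TZVP puts the reaction energy about 11 kcal/mol lower than B3LYP-D3(BJ)/def2-TZVP does, which would make it about -39 kcal/mol in free energy for this step.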